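How far along its path does the saddle point of this boron step lie, and does it stand with the others of its class?

Let us start with the bonds at stake, which the labelled reaction lays out: `C[B:4](C)[CH2:7]/[CH:2]=[CH:3]/c1ccncc1>>C[B:4](C)[C@H:3](c1ccncc1)[CH:2]=[CH2:7]`. B4-C3 forms and B4-C7 breaks. As drawn, from left to right, this step is a 1,3-borotropic shift of an allylboron compound. In the same step C7-C2 rises to a double bond and C2-C3 drops to a single bond.

Take the reactant on its own, `C[B:4](C)[CH2:7]/[CH:2]=[CH:3]/c1ccncc1`. Its boron, B4, carries two methyl groups, and its third bond goes to C7, a methylene carbon. C7 is joined to C2, and C2 is joined by the drawn double bond to C3. C2 and C3 each bear one hydrogen. The other substituent on C3 is a pyridine ring, attached through the ring carbon para to the ring nitrogen. The chain of three carbons C7, C2 and C3 thus has the boron at one end and the pyridine ring at the other.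

Now the product, `[CH2:7]=[CH:2][C@H:3]([B:4](C)C)c1ccncc1`. B4 keeps its two methyl groups and again has three bonds, and its third bond now goes to C3. C3 bears four different groups: the boron, the pyridine ring, one hydrogen and C2. The product is drawn with a defined configuration at that carbon. C7 is now a methylene end, with its two hydrogens, joined to C2 by the drawn double bond.

The two structures are isomers: every atom of the reactant is found in the product, and neither structure carries a formal charge. The methyl groups and the pyridine ring appear on both sides with their own bonds unchanged. At the reacting atoms the groups are these: two methyl groups on the boron, the pyridine ring and one hydrogen on the carbon that receives the boron, one hydrogen on the central carbon C2, and two hydrogens on the carbon that gives the boron up.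

Energies are electronic, at B3LYP-D3(BJ)/def2-SVP in the gas phase, counted from the minimum at the reactant end of the path; how far a bond has come means the share made of its change in Wiberg bond order between the path's two ends. The step has a barrier of 15.8 kcal/mol and a reaction energy of +5.4 kcal/mol. The saddle point in numbers: B4-C3 1.78 Å (bond order 0.61) and B4-C7 1.95 Å (bond order 0.48). The 135 steps of its class, computed alike, have a median of 54% for how far the two forming and breaking bonds have come at the saddle point, and eight of ten lie between 49% and 59%; here it is 59% on the mean: this step lies at the upper edge of that span, within a point of its end. These steps split at their median reaction energy, +4.5 kcal/mol: the less uphill half has its saddle points at a median of 52%, the other half at 54%: 2 points apart, the less uphill half the less far along, but step by step the tie is weak (a correlation of +0.49 between reaction energy and progress; under +0.50): in this class the two halves do not part clearly; this step is of the more uphill half. Its class beside two others computed alike, in the order of their median reaction energies; each gives that median and the median of how far the bonds have come at the saddle points: a 1,3-dipolar cycloaddition of an azide to an alkyne, 154 steps: -66.5 kcal/mol, 22%; a 1,3-dipolar cycloaddition of an azimine to an alkene, 202 steps: -29.3 kcal/mol, 39%; this step's class, 135 steps: +4.5 kcal/mol, 54%. Within 5 points of the median of this step's class: there lie eight of ten or more of its steps, and so much a next step of the class has to allow for.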